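How high is the barrier of the step `CC(C)(C)/[CH:2]=[N+:8](/C)[O-:4].C[CH:3]=[CH2:6]>>CC(C)(C)[C@H:2]1[N:8](C)[O:4][C@@H:3](C)[CH2:6]1`, and how does that number change with what is counted? In the structures as drawn, C2 carries a tert-butyl group and one hydrogen and is double-bonded to N8. N8 carries a methyl group and a positive formal charge, and O4 on N8 carries the negative one. On the alkene, C3 bears a methyl group and C6 is a bare methylene end. C2-C6 and O4-C3 form, C2-N8 drops to a single bond, and C6-C3 drops to a single bond. The step drawn here, read from left to right, is a 1,3-dipolar cycloaddition of a nitrone to an alkene.

The forecaster reasoned that the alkene would offer no electronic activation. It expected a barrier in the middle of the range for additions of this kind. It expected the tert-butyl group on C2 to raise the barrier slightly. The forecaster reasoned that two pi bonds would give way to two sigma bonds. It expected a release of energy, with less released than in all-carbon cases. It reasoned that the nitrone would lose its delocalized charge and that the new carbon-oxygen bond would be weak.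

To put numbers on this, unless something else is named, barriers are counted from the separated molecules and given in electronic energy, in the gas phase, at ωB97M-V/def2-TZVP//B3LYP-D3(BJ)/def2-SVP. The calculation gives a barrier of 17.1 kcal/mol at ωB97M-V/def2-TZVP//B3LYP-D3(BJ)/def2-SVP in the gas phase, in electronic energy, above the separated molecules. The blind forecast of 17.0 kcal/mol for the barrier in electronic energy above the separated molecules at ωB97M-V/def2-TZVP//B3LYP-D3(BJ)/def2-SVP in the gas phase lies 0.1 kcal/mol under the calculated value and counts as a hit.

The first correction gives a barrier of 18.7 kcal/mol at ωB97M-V/def2-TZVP//B3LYP-D3(BJ)/def2-SVP in the gas phase, in electronic energy with zero-point energy, above the separated molecules. Next stands a barrier of 17.9 kcal/mol at ωB97M-V/def2-TZVP//B3LYP-D3(BJ)/def2-SVP in the gas phase, in enthalpy, above the separated molecules. The free-energy values begin with a barrier of 31.4 kcal/mol at ωB97M-V/def2-TZVP//B3LYP-D3(BJ)/def2-SVP in the gas phase, in free energy (harmonic, 1 atm), above the separated molecules. A second treatment of the low modes gives a barrier of 31.8 kcal/mol at ωB97M-V/def2-TZVP//B3LYP-D3(BJ)/def2-SVP in the gas phase, in free energy (low modes after Grimme, 1 atm), above the separated molecules. A standard state is the reference concentration or pressure at which every dissolved molecule is counted in a free energy. On the molar standard state, the harmonic treatment gives a barrier of 29.5 kcal/mol at ωB97M-V/def2-TZVP//B3LYP-D3(BJ)/def2-SVP in the gas phase, in free energy (harmonic, 1 M), above the separated molecules, and the Grimme treatment gives a barrier of 29.9 kcal/mol at ωB97M-V/def2-TZVP//B3LYP-D3(BJ)/def2-SVP in the gas phase, in free energy (low modes after Grimme, 1 M), above the separated molecules.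

The structures now stay as they are while the method changes. Keeping the structures of the saddle point and of the minima on both sides as B3LYP-D3(BJ)/def2-SVP gave them, the barrier in electronic energy above the separated molecules in the gas phase is 12.0 kcal/mol at B3LYP-D3(BJ)/def2-SVP, 16.2 kcal/mol at M06-2X/6-311+G(d,p), 14.3 kcal/mol at ωB97X-D/def2-SVP, 18.3 kcal/mol at ωB97X-D/def2-TZVP and 17.1 kcal/mol at ωB97M-V/def2-TZVP. Level by level, with B3LYP-D3(BJ)/def2-SVP as the reference, M06-2X/6-311+G(d,p)//B3LYP-D3(BJ)/def2-SVP gives a barrier, counted from the separated molecules, that is 4.2 kcal/mol higher, in electronic energy in the gas phase. Likewise, with B3LYP-D3(BJ)/def2-SVP as the reference, ωB97X-D/def2-SVP//B3LYP-D3(BJ)/def2-SVP gives a barrier, counted from the separated molecules, that is 2.3 kcal/mol higher, in electronic energy in the gas phase, and with B3LYP-D3(BJ)/def2-SVP as the reference, ωB97X-D/def2-TZVP//B3LYP-D3(BJ)/def2-SVP gives a barrier, counted from the separated molecules, that is 6.3 kcal/mol higher, in electronic energy in the gas phase. Continuum solvent comes last: at B3LYP-D3(BJ)/def2-SVP, in electronic energy, a conductor-like polarizable continuum model of acetonitrile in place of the gas phase raises the barrier, counted from the separated molecules, by 2.6 kcal/mol, and at B3LYP-D3(BJ)/def2-SVP, in electronic energy, the SMD (solvation model based on density) continuum model of acetonitrile in place of the gas phase raises the barrier, counted from the separated molecules, by 2.3 kcal/mol. For the other solvent, at B3LYP-D3(BJ)/def2-SVP, in electronic energy, a conductor-like polarizable continuum model of toluene in place of the gas phase raises the barrier, counted from the separated molecules, by 1.4 kcal/mol, and at B3LYP-D3(BJ)/def2-SVP, in electronic energy, the SMD (solvation model based on density) continuum model of toluene in place of the gas phase raises the barrier, counted from the separated molecules, by 1.7 kcal/mol.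

Where does the step lead? It closes to the ring `C[C@H]1C[C@@H](C(C)(C)C)N(C)O1`. The calculation finds a -35.1 kcal/mol reaction energy at ωB97M-V/def2-TZVP//B3LYP-D3(BJ)/def2-SVP in the gas phase, in electronic energy, between the separate, relaxed molecules of the two sides. The blind forecast of -26.0 kcal/mol for the reaction energy in electronic energy between the separate, relaxed molecules of the two sides at ωB97M-V/def2-TZVP//B3LYP-D3(BJ)/def2-SVP in the gas phase lies 9.1 kcal/mol over the calculated value. The path has a -30.9 kcal/mol reaction energy at ωB97M-V/def2-TZVP//B3LYP-D3(BJ)/def2-SVP in the gas phase, in electronic energy, between the minima at the two ends of the path. The same path shows a -25.0 kcal/mol reaction energy at B3LYP-D3(BJ)/def2-SVP in the gas phase, in electronic energy, between the minima at the two ends of the path.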